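`CC(=O)[CH:7]=[N+:6]=[N-:3].CC[CH:1]=[C:2](C)C`

Begin with the ring of five atoms in which the bonds change: C7, N6, N3, C2 and C1. Here is the reaction written around it, with those labels on the atoms: `CC(=O)[CH:7]=[N+:6]=[N-:3].CC[CH:1]=[C:2](C)C>>CC[C@@H:1]1[C@H:7](C(C)=O)[N:6]=[N:3][C:2]1(C)C`. The step drawn here, read from left to right, is a 1,3-dipolar cycloaddition of a diazo compound to an alkene.

Now read the two partners atom by atom. In `CC(=O)[CH:7]=[N+:6]=[N-:3]` you see C7 carrying one hydrogen and a carbonyl group with its methyl. C7 is double-bonded to N6, which is double-bonded in turn to N3. N6 has the formal plus charge and N3 the formal minus charge. In `CC[CH:1]=[C:2](C)C` the double bond runs between C1 and C2; C1 carries one hydrogen and an ethyl group, and C2 carries two methyl groups. Now look at the right side, `CC[C@@H:1]1[C@H:7](C(C)=O)[N:6]=[N:3][C:2]1(C)C`. C7 is joined to C1 and N3 is joined to C2, so a ring closes. Two bonds form: C7-C1 and N3-C2. C7-N6 drops to a single bond, and C1-C2 drops to a single bond. The carbonyl group stays on C7, the ethyl group stays on C1, and both methyl groups stay on C2.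

You have the atoms; what you need next is a ruler for walking along the path. What follows is electronic energy at B3LYP-D3(BJ)/def2-SVP in the gas phase, with each barrier counted from the complex of the two partners, wherever nothing else is named. One more convention: the bond orders are of Wiberg's kind, in the IAO basis and the charges are IAO charges.

Keep your eye on two pairs, C7 with C1 and N3 with C2: the point at 27% of the stretch of the path in which the bonds change has an electronic energy at B3LYP-D3(BJ)/def2-SVP in the gas phase of 21.5 kcal/mol above the complex of the two partners, with 2.41 Å for C7-C1 (bond order 0.20), 2.29 Å for N3-C2 (0.20).

Where does the transition state lie? The transition state lies at 40% of the stretch of the path in which the bonds change. Its shape is s-trans: the carbonyl group on C7 has its oxygen on the side of its bond to C7 away from the double bond C7-N6.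

How high is that saddle point? The calculation gives a barrier that comes to 23.2 kcal/mol in electronic energy above the complex of the two partners at B3LYP-D3(BJ)/def2-SVP in the gas phase. Beside it stands a barrier that comes to 26.0 kcal/mol in electronic energy above the complex of the two partners at ωB97M-V/def2-TZVP//B3LYP-D3(BJ)/def2-SVP in the gas phase.

Is the transition state early or late? Early or late is judged here by the bond orders: on average the two forming bonds have come 35% of their way at the transition state (early under 40%, late over 60%), which makes it early; the place on the way, in per cent of the stretch, is a second measure.

Which of the two new bonds has come further there? At the transition state, C7-C1 and N3-C2 are about equally far along.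

And along the whole path, do C7-C1 and N3-C2 change one after the other, or together? Along the path C7-C1 and N3-C2 change together. The path has a single stage.

Past the saddle point, turn again to C7 with C1 and N3 with C2, where the point at 97% of the stretch of the path in which the bonds change has an electronic energy at B3LYP-D3(BJ)/def2-SVP in the gas phase of 8.7 kcal/mol below the complex of the two partners, with 1.66 Å for C7-C1 (bond order 0.92), 1.64 Å for N3-C2 (0.87).

From the point at 97% of that stretch the energy has 8.8 kcal/mol yet to fall to the minimum at the product end of the path. The step has a -17.5 kcal/mol reaction energy in electronic energy between the minima at the two ends of the path at B3LYP-D3(BJ)/def2-SVP in the gas phase. This step's reaction energy is better taken from ωB97M-V/def2-TZVP, which on the same geometries gives -25.8 kcal/mol.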